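Two bonds have to be made in `CC[C:5]#[N+:4][CH2-:7].C/[N:3]=[CH:1]/CC(F)(F)F>>CC[C:5]1=[N:4][CH2:7][N:3](C)[C@@H:1]1CC(F)(F)F`, C5-C1 and C7-N3, and C1-N3 drops to a single bond. As drawn, from left to right, this step is a 1,3-dipolar cycloaddition of a nitrile ylide to an imine. The nitrile ylide is a chain of three heavy atoms. C5 carries an ethyl group and is triply bonded to N4, which bears the positive formal charge; N4 is joined to C7, a methylene carbon with the negative formal charge. The imine has its double bond between C1 and N3. N3 carries a methyl group, and C1 carries one hydrogen and a methylene group that ends in a trifluoromethyl group. The new C5-C1 and C7-N3 bonds close an uncharged five-membered ring. In it, C5 bears the ethyl group and a double bond to N4, C7 is a methylene carbon between two nitrogen atoms, N3 is an amine nitrogen bearing the methyl group, and C1 is a stereocentre bearing hydrogen and the fluorinated side chain. Geometries from B3LYP-D3(BJ)/def2-SVP; on them electronic energies in the gas phase, barriers from the separated molecules. At B3LYP/def2-SVP this step's barrier is 10.1 kcal/mol, at B3LYP-D3(BJ)/def2-SVP 2.5 kcal/mol: a move by -7.6 kcal/mol. In its class, 30 steps computed alike, the same change comes to -7.0 kcal/mol in the median and to between -8.2 kcal/mol and -6.1 kcal/mol in eight of ten: this step lies inside that span. What carries over to a next step computed alike is the barrier at B3LYP/def2-SVP plus the class's median, with an allowance of 1.2 kcal/mol, as an estimate of the barrier at B3LYP-D3(BJ)/def2-SVP: eight of ten or more of the counted steps lay inside. Two distances for this step: 7.6 kcal/mol between its barriers at B3LYP/def2-SVP and at B3LYP-D3(BJ)/def2-SVP as they stand, 0.6 kcal/mol once the median is added (3.1 kcal/mol): the latter is within the allowance. The 30 steps counted include this step.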